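How high is the barrier for `O=[S:2]1(=O)[CH2:9][CH:4]=[CH:5][C@H:1]1c1ccccc1Cl>>O=[S:2]=O.Clc1ccccc1/[CH:1]=[CH:5]\[CH:4]=[CH2:9]`, and how much does that number depend on the level of theory?

C9-S2 and C1-S2 have to break, and these are the two bonds that hold S2 in the five-membered ring. S2 leaves with both of its oxygens as sulfur dioxide. No bond forms between atoms that were apart. The change in the carbon chain is one of bond order: C9-C4 rises to a double bond, C5-C1 rises to a double bond, and C4-C5 drops to a single bond. C9 is a methylene in the ring and ends as the methylene terminus of the diene. C1 keeps its benzene ring, with the chlorine on the ring carbon next to the point of attachment.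

As drawn, from left to right, this step is a cheletropic loss of sulfur dioxide from a 3-sulfolene to a diene.

The saddle point and the minima on both sides were optimised at B3LYP-D3(BJ)/def2-SVP. Every other level here is a single point on those geometries. That leaves three questions open. How high is the barrier at the level of the geometries? What do the three other levels give for this same saddle point? And how far does each of them stand from the first number? Keep the name of the level beside each number as you read, because each number belongs to its own level.

One convention comes ahead of the energies: the level is B3LYP-D3(BJ)/def2-SVP in the gas phase and the energies are given in electronic energy, unless something else is named; a barrier is counted from the reactant at its lowest located minimum. The step starts from a barrier in electronic energy above the reactant at its lowest located minimum at B3LYP-D3(BJ)/def2-SVP in the gas phase that comes to 18.1 kcal/mol.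

Now the single points. The first of them yields a barrier in electronic energy above the reactant at its lowest located minimum at PBE0-D3(BJ)/def2-SVP//B3LYP-D3(BJ)/def2-SVP in the gas phase that comes to 25.7 kcal/mol. The second changes only the basis set and yields a barrier in electronic energy above the reactant at its lowest located minimum at PBE0-D3(BJ)/def2-TZVP//B3LYP-D3(BJ)/def2-SVP in the gas phase that comes to 31.0 kcal/mol. The third, with a different functional and a different basis set, yields a barrier in electronic energy above the reactant at its lowest located minimum at ωB97X-D/6-311+G(d,p)//B3LYP-D3(BJ)/def2-SVP in the gas phase that comes to 28.6 kcal/mol.

What about the two ends of the reaction, the ring on the left and the pair of molecules on the right? Here the starting figure is a reaction energy in electronic energy between the separate, relaxed molecules of the two sides at B3LYP-D3(BJ)/def2-SVP in the gas phase that comes to 6.5 kcal/mol. The first single point brings a reaction energy in electronic energy between the separate, relaxed molecules of the two sides at PBE0-D3(BJ)/def2-SVP//B3LYP-D3(BJ)/def2-SVP in the gas phase that comes to 17.4 kcal/mol. The second brings a reaction energy in electronic energy between the separate, relaxed molecules of the two sides at PBE0-D3(BJ)/def2-TZVP//B3LYP-D3(BJ)/def2-SVP in the gas phase that comes to 21.5 kcal/mol. The third brings a reaction energy in electronic energy between the separate, relaxed molecules of the two sides at ωB97X-D/6-311+G(d,p)//B3LYP-D3(BJ)/def2-SVP in the gas phase that comes to 9.5 kcal/mol.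

That leaves your question of how much the barrier depends on the level, so let us take the single points in the same order. For the first, going from B3LYP-D3(BJ)/def2-SVP to PBE0-D3(BJ)/def2-SVP//B3LYP-D3(BJ)/def2-SVP, in electronic energy in the gas phase, raises the barrier, counted from the reactant at its lowest located minimum, by 7.5 kcal/mol. For the second, going from B3LYP-D3(BJ)/def2-SVP to PBE0-D3(BJ)/def2-TZVP//B3LYP-D3(BJ)/def2-SVP, in electronic energy in the gas phase, raises the barrier, counted from the reactant at its lowest located minimum, by 12.8 kcal/mol. For the third, going from B3LYP-D3(BJ)/def2-SVP to ωB97X-D/6-311+G(d,p)//B3LYP-D3(BJ)/def2-SVP, in electronic energy in the gas phase, raises the barrier, counted from the reactant at its lowest located minimum, by 10.5 kcal/mol.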